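The forecaster in this case had the drawn structures, the list of bonds that change and the question put to it. What it could see was the reaction as drawn, `[N:4]([C@@H](c1cc(c2ncccc2c1)OC(N1CCOCC1)=O)C)(C)C.C([CH2:6][Br:2])=C>>c1c([C@H]([N+:4](C)([CH2:6]C=C)C)C)cc2cccnc2c1OC(N1CCOCC1)=O.[Br-:2]`. The step is a substitution of halide by a tertiary amine. N4 is the amine nitrogen of the substrate, and it bears two methyl groups and the carbon that carries a methyl group and the quinoline ring. C6 is the methylene carbon of the allyl bromide, joined to the vinyl group and to Br2. The bond N4-C6 forms and the bond C6-Br2 breaks, which leaves an ammonium cation and bromide. What the forecaster could not see was any length, bond order, charge or energy for this step.

The forecaster reasoned that the step would separate charge, and that only the attraction within the developing ion pair would help. The forecaster pictured a polar transition state with the carbon-bromine bond stretched and the new nitrogen-carbon bond fairly short. That new bond should be longer there than in the finished ammonium. The forecaster expected the vinyl group beside C6 to lower the barrier relative to a simple alkyl bromide. The forecaster argued that the branched carbon and the quinoline ring on N4 would make the approach to C6 harder, and that the aryl group would slightly reduce the nucleophilicity of the amine. These effects should roughly offset the allylic gain and might leave a small net penalty. The forecaster judged that the free energy correction should be small and slightly positive. From these considerations the forecaster inferred a value for the barrier and one length each for the forming N4-C6 bond and the breaking C6-Br2 bond.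

A neural network potential named OrbMol v2 gave energies and geometries. The measure is gas-phase free energy (298 K, 1 atm, Grimme's treatment of low modes), from the complex of the two partners, unless noted. For the step as drawn, the calculation arrives at a barrier that comes to 28.7 kcal/mol. The blind guess of 20.0 kcal/mol for the barrier proved 8.7 kcal/mol too low. The path started from a single initial conformer.

Now the saddle point itself. The computed structure has N4-C6-Br2 at 160° in the transition state. The charges and the Wiberg bond orders stem from GFN2-xTB. The two changing bonds carry an N4-C6 bond order of 0.35 at the saddle and a C6-Br2 bond order of 0.44. On the charges of the two molecules, the substrate has given up charge at the saddle point, and the allyl bromide has taken up charge at the transition state.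

Next come the distances. Between the nitrogen and the carbon, the computed structure has N4-C6 measuring 1.99 Å at the transition state. The guess of 2.05 Å for N4-C6 came out 0.06 Å too long. The ammonium cation shows an N4-C6 separation of 1.53 Å at the end of the path. The bond that breaks shows a C6-Br2 distance of 1.96 Å at the path's start and a C6-Br2 distance of 2.57 Å at the saddle. The guess of 2.55 Å for C6-Br2 came out 0.02 Å too short. The potential approximates ωB97M-V in def2-TZVPD.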